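Which bonds have to be made and broken in `C/[N:1]=[N+:4](\C)[N-:3]C(=O)C(F)(F)F.C1C[CH:9]=[CH:7]O1>>C[N:1]1[N:4](C)[N:3](C(=O)C(F)(F)F)[C@H:9]2CCO[C@@H:7]12`, and what barrier does the calculation give for this step? The step drawn here, read from left to right, is a 1,3-dipolar cycloaddition of an azimine to an alkene.

N1-C7 and N3-C9 are the two bonds to be made, each a new bond from an end nitrogen of the azimine to an alkene carbon of the dihydrofuran. Nothing is broken outright: N1-N4 drops to a single bond, and C7-C9 drops to a single bond. N4-N3 is drawn as a single bond on both sides of the arrow.

The azimine is an open chain of three nitrogens, N1, N4 and N3. N1 carries a methyl group and is double-bonded to N4. N4, the middle nitrogen, carries the second methyl group and the formal positive charge. N3 carries the formal negative charge and a trifluoroacetyl group, attached through its carbonyl carbon. The dihydrofuran is a ring of one oxygen, two methylene groups, C7 and C9. C7 carries the ring oxygen and one hydrogen, and C9 carries a ring methylene group and one hydrogen.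

At the saddle point the reacting atoms N1, N4, N3, C9 and C7 form a ring of five atoms, and the transition state is endo.

In the product a new ring closes through N1, N4, N3, C9 and C7 and shares C7-C9 with the oxygen ring. C7 now bears N1 beside the ring oxygen, and C9 bears N3 beside the ring methylene group. N4 and N3 carry no formal charge.

Barriers from the separated molecules, in electronic energy, in the gas phase, on geometries optimised at B3LYP-D3(BJ)/def2-SVP. The barrier of this step: 3.1 kcal/mol at B3LYP-D3(BJ)/def2-SVP; 10.2 kcal/mol at B3LYP-D3(BJ)/def2-TZVP; the move, +7.1 kcal/mol. The class's own record, 162 steps computed alike: a median move of +6.4 kcal/mol, eight of ten from +4.5 kcal/mol to +7.8 kcal/mol: this step lies inside that span. For a next step of this class computed alike: add the class's median to the barrier at B3LYP-D3(BJ)/def2-SVP and allow for 1.9 kcal/mol: in eight of ten or more of these steps the sum lay that near the barrier at B3LYP-D3(BJ)/def2-TZVP. On this step itself 3.1 kcal/mol with the median added gives 9.5 kcal/mol, 0.7 kcal/mol from the 10.2 kcal/mol at B3LYP-D3(BJ)/def2-TZVP: within that allowance; taken as it is, the barrier at B3LYP-D3(BJ)/def2-SVP misses that at B3LYP-D3(BJ)/def2-TZVP by 7.1 kcal/mol; this step is itself among the 162 steps counted.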